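On seeing `C[C:9]1(N)[CH:7]=[N:6][CH:4]=[CH:2]1` and its open product `C/[C:9](N)=[CH:2]\[CH:4]=[N+:6]=[CH-:7]`, the forecaster thought of a ring opening at the one saturated carbon of a five-membered ring. C9 carries the methyl group and the amino group, and C7 is the carbon of the ring imine. The C9-C7 bond breaks, and no bond forms in its place. In the product as drawn, C7 bears the formal negative charge and N6 the formal positive one.

The forecaster reasoned that the electrons of the broken bond would flow into the conjugated chain. It reasoned that the open form would be a charge-separated species, so the step should be a climb with a large barrier. The forecaster argued that the amino group on C9 would spread the positive charge of the open chain and so should soften the cost. The methyl group was expected to help the developing double bond at C9 somewhat. The forecaster judged that neither group would make the open form competitive with the ring. It reasoned that the transition state should therefore lie toward the product side, with C9-C7 expected to be stretched beyond bonding distance.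

What has to be known before any of this can be weighed? The length of the breaking bond comes to mind at once. The optimised ring starts with a C9-C7 distance of 1.53 Å at the reactant end of the path, and the saddle point has a C9-C7 distance of 2.58 Å at the transition state. On that separation, the forecast of 2.20 Å for C9-C7 came out 0.38 Å too short.

A distance alone does not tell how much bonding is left. A convention is needed here: by bond order is meant the Wiberg bond order in the IAO basis, by charge the IAO charge, at B3LYP-D3(BJ)/def2-SVP. The calculation then finds a bond order of 0.24 for C9-C7 at the transition state, and C9-C7 stands at 80% of its change in bond order. What of the chain that takes up the electrons? There the saddle point shows a bond order of 1.37 for C9-C2, a bond order of 1.42 for C2-C4 and a bond order of 1.37 for C4-N6. Does charge collect at the two ends of the broken bond? C7 goes from a charge of 0.01 e on C7 at the reactant end of the path to a charge of -0.19 e on C7 at the transition state. For C9 the same pair is a charge of 0.11 e on C9 at the reactant end of the path and a charge of 0.13 e on C9 at the transition state. As for the course of the path, the path has a single stage. Where along it does the saddle point sit? The blind forecast that the transition state would be late holds: the saddle point is late.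

How high is the climb, and where does it end? One more convention has to be fixed: what follows is electronic energy at ωB97M-V/def2-TZVP on geometries from B3LYP-D3(BJ)/def2-SVP in the gas phase wherever nothing else is named, with each barrier counted from the minimum at the reactant end of the path. The open chain lies at a reaction energy of 40.2 kcal/mol in electronic energy between the minima at the two ends of the path at ωB97M-V/def2-TZVP//B3LYP-D3(BJ)/def2-SVP in the gas phase. The way there leads over a barrier of 53.7 kcal/mol in electronic energy above the minimum at the reactant end of the path at ωB97M-V/def2-TZVP//B3LYP-D3(BJ)/def2-SVP in the gas phase. Against this height, the blind forecast of 34.0 kcal/mol for the barrier in electronic energy above the minimum at the reactant end of the path at ωB97M-V/def2-TZVP//B3LYP-D3(BJ)/def2-SVP in the gas phase came out 19.7 kcal/mol too low.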